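If we swap one ring for another on the carbon that loses its bond, what becomes of the barrier to opening? Here is the 4-pyridyl member on the board: `C[C:8]1=[CH:3][C:4](=O)[C@@H:7]1c1ccncc1>>C/[C:8]([CH:3]=[C:4]=O)=[CH:7]/c1ccncc1`. Beside it goes the 2-furyl member: `C[C:8]1=[CH:3][C:4](=O)[C@@H:7]1c1ccco1>>C/[C:8]([CH:3]=[C:4]=O)=[CH:7]/c1ccco1`.

Each starting molecule is a four-membered ring that carries a ketone and a methyl group. Let us walk around that ring as drawn. C4 holds the carbonyl oxygen, C3 holds a hydrogen, C8 holds the methyl group, and C7 holds the group we vary. C3 and C8 share the ring's double bond. The bond that breaks is C4-C7. To the right of each arrow, C4-C3 rises to a double bond, C3-C8 drops to a single bond, and C8-C7 rises to a double bond.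

What we change sits on C7 itself, an atom that loses a bond: a 4-pyridyl group in one member, a 2-furyl group in the other. The rest of the molecule stays as it is. That leaves us with three questions. Does the barrier respond to this swap, and by how much? Does the breaking bond reach a different length at the saddle point? And where does each step end?

For the energies, unless something else is named, barriers are counted from the minimum at the reactant end of the path and given in electronic energy, in the gas phase, at ωB97M-V/def2-TZVP//B3LYP-D3(BJ)/def2-SVP. In the calculation, going from the 2-furyl member to the 4-pyridyl member lowers the barrier in electronic energy above the minimum at the reactant end of the path at ωB97M-V/def2-TZVP//B3LYP-D3(BJ)/def2-SVP in the gas phase by 1.3 kcal/mol, from 29.6 kcal/mol to 28.3 kcal/mol.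

Now we look at the two saddle points. C4-C7 is the bond to ask about, as it ends on the very carbon that carries the group. Computed at these structures, C4-C7 at the transition state of the 2-furyl member, 2.16 Å, and that bond at the transition state of the 4-pyridyl member, 2.17 Å, are about the same.

We also want to place each saddle point along its path. For how far the bonds have travelled, the bond orders are of Wiberg's kind, in the IAO basis, at B3LYP-D3(BJ)/def2-SVP. On that position, the transition state is late in both members.

Where does each step end? The reaction energy in electronic energy between the minima at the two ends of the path at ωB97M-V/def2-TZVP//B3LYP-D3(BJ)/def2-SVP in the gas phase for the 4-pyridyl member, 0.7 kcal/mol, is higher than that for the 2-furyl member, -1.3 kcal/mol.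

Last, a second pair of barriers goes on the board, for us to set beside the first. The 2-furyl member has a barrier of 25.6 kcal/mol in electronic energy above the minimum at the reactant end of the path at B3LYP-D3(BJ)/def2-SVP in the gas phase for the 2-furyl member. The 4-pyridyl member has a barrier of 24.5 kcal/mol in electronic energy above the minimum at the reactant end of the path at B3LYP-D3(BJ)/def2-SVP in the gas phase for the 4-pyridyl member.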